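`CO[C:5]1=[C:3](c2ccncc2)[CH2:7][N:4]=[N:6][CH2:2]1`

A methoxy group sits on C5 and a pyridine ring on C3, attached through the ring carbon opposite its nitrogen. C5 and C3 are the two alkene carbons of a six-membered ring, and next to them stand two methylene groups: C2 is bonded to C5, and C7 to C3. Each methylene carbon carries one nitrogen of a nitrogen-nitrogen double bond, N6 on C2 and N4 on C7. The reaction as drawn is `CO[C:5]1=[C:3](c2ccncc2)[CH2:7][N:4]=[N:6][CH2:2]1>>CO[C:5]([C:3](c1ccncc1)=[CH2:7])=[CH2:2].[N:4]#[N:6]`. As drawn, from left to right, this step is a retro-Diels-Alder loss of dinitrogen from a 3,6-dihydropyridazine to a diene. In the reactant, `CO[C:5]1=[C:3](c2ccncc2)[CH2:7][N:4]=[N:6][CH2:2]1`, the ring runs C5, C3, C7, N4, N6, C2 and back to C5, and it holds two double bonds, C3-C5 and N6-N4, which lie opposite each other. The two methylene carbons are not equivalent as drawn: C7 lies next to the carbon with the pyridine ring, C2 next to the carbon with the methoxy group. Two bonds break, C7-N4 and C2-N6, and the ring opens at both of them. N6-N4 rises to a triple bond, and the two nitrogens leave as dinitrogen, `N#N`. C7-C3 rises to a double bond, C5-C2 rises to a double bond, and C3-C5 drops to a single bond. The product `[CH2:2]=[C:5](OC)[C:3](=[CH2:7])c1ccncc1` is an open-chain diene with methylene ends at C2 and C7; the methoxy group stays on C5 and the pyridine ring on C3. No bond within either group changes. Geometries from B3LYP-D3(BJ)/def2-SVP; on them electronic energies in the gas phase, barriers from the reactant at its lowest located minimum. 10.3 kcal/mol at B3LYP/def2-SVP, 10.0 kcal/mol at B3LYP-D3(BJ)/def2-SVP: this step's barrier moves by -0.3 kcal/mol between the two. Its class, 326 steps computed alike, has a median of -0.2 kcal/mol for that change, with eight of ten from -0.8 kcal/mol to +0.4 kcal/mol: this step lies inside that span. A small median move, -0.2 kcal/mol: on a next step of this class computed alike allow for 0.6 kcal/mol around the barrier at B3LYP/def2-SVP with the median added: so near the sum came to the barrier at B3LYP-D3(BJ)/def2-SVP in eight of ten or more of these steps. For this step too the sum came within the allowance: 10.1 kcal/mol, 0.1 kcal/mol from its barrier at B3LYP-D3(BJ)/def2-SVP.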